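Which bonds must be made and broken in `C[Si](C)(C)CC[CH2:8][c:3]1[n:4][o:7][c:9](=O)[o:1]1>>C[Si](C)(C)CC[CH2:8][N:4]=[C:3]=[O:1].O=[C:9]=[O:7]`, and what are the molecules on its two sides? The step drawn here, read from left to right, is a loss of carbon dioxide from a dioxazolone to an isocyanate (the Lossen type). On the product side, C8-N4 forms. C8-C3 breaks, N4-O7 breaks and C9-O1 breaks. C8 passes from C3 to N4 and takes the side chain with it, while the ring opens at two places. C3-O1 rises to a double bond, and O7-C9 rises to a double bond. The reactant is built on a five-membered ring of two carbons, two oxygens and one nitrogen. In `C[Si](C)(C)CC[CH2:8][c:3]1[n:4][o:7][c:9](=O)[o:1]1`, C3 stands between N4 and O1 and carries the side chain through C8. O7 links N4 to C9, and C9 bears a carbonyl oxygen outside the ring and closes back to O1. C8 is a methylene carbon, the start of a chain of three methylene groups that ends at a trimethylsilyl group. The isocyanate `C[Si](C)(C)CC[CH2:8][N:4]=[C:3]=[O:1]` has that chain on N4, and its end is the sequence C8, N4, C3, O1, with a double bond on each side of C3. The second product, carbon dioxide `O=[C:9]=[O:7]`, consists of C9, O7 and the carbonyl oxygen of the ring, with two double bonds at C9. A reaction energy is the difference between the separate, relaxed molecules of the two sides; the comparison is of electronic energies in the gas phase; both levels are run on one set of geometries, from B3LYP-D3(BJ)/def2-SVP. At M06-2X/def2-TZVP this step's reaction energy is -38.4 kcal/mol; at ωB97M-V/def2-TZVP it is -36.4 kcal/mol: the reaction energy shifts by +2.0 kcal/mol. Among the 256 steps counted for this class, the shift has a median of +1.6 kcal/mol, eight of ten from +1.4 kcal/mol to +1.9 kcal/mol; this step, one of those counted, lies over that span. On a further step of the class, the class's rule gives its reaction energy at ωB97M-V/def2-TZVP as the one at M06-2X/def2-TZVP plus 1.6 kcal/mol, usually to within 0.3 kcal/mol, as far as that span reaches from the median; that margin is on the change of level alone. Applied to this step, the rule turns -38.4 kcal/mol into -36.8 kcal/mol (plus 1.6 kcal/mol), against -36.4 kcal/mol at ωB97M-V/def2-TZVP; the difference, 0.4 kcal/mol, is outside the margin.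

How often such an estimate holds was counted on some computed cases of the class; for further cases it may hold less often.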